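Which bonds change, between which labelled atoms, and at what barrier does the step `O=[S@:8]1[CH2:3][CH:5]=[CH:6][C@H:1](c2ccc(Cl)cc2)[O:4]1>>O=[S:8]=[O:4].Clc1ccc(/[CH:1]=[CH:6]\[CH:5]=[CH2:3])cc1` run from left to right?

C1 carries one hydrogen and a para-chlorophenyl group, and it is bonded to O4 and to the alkene carbon C6. C3 is a methylene carbon, bonded to S8 and to the alkene carbon C5. S8 carries an exocyclic oxo oxygen and is bonded to both C3 and O4. These atoms make up a six-membered ring of one sulfur, one oxygen and four carbons, and C5-C6 is its one carbon-carbon double bond. Both C1 and S8 are drawn as stereocentres.

As drawn, from left to right, this step is a retro-hetero-Diels-Alder loss of sulfur dioxide from a sultine to a diene.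

Two ring bonds break, C3-S8 and C1-O4, and the ring opens into two molecules. In `O=[S:8]=[O:4]`, O4-S8 rises to a double bond, and S8 now bears two doubly bonded oxygens. In `[CH2:3]=[CH:5]/[CH:6]=[CH:1]\c1ccc(Cl)cc1`, C3-C5 rises to a double bond, as does C6-C1, and C5-C6 drops to a single bond. C3 is now a terminal methylene carbon, and the para-chlorophenyl group on C1 is drawn cis to C5 across C6-C1.

B3LYP-D3(BJ)/def2-SVP for energies, geometries and harmonic frequencies alike, an ideal gas at 298.15 K and 1 atm; in this class one molecule passes through the saddle point, and barriers count from the reactant at its lowest located minimum. The transition state computed for this step is the endo one. To reach a free energy of activation the electronic barrier is corrected for zero-point energy, for thermal enthalpy and, through minus the temperature times its change, for entropy. The electronic barrier of this step, 20.0 kcal/mol, becomes 19.0 kcal/mol in free energy: the correction amounts to -1.0 kcal/mol. 324 of this class's steps give a median correction of -1.9 kcal/mol; their middle four fifths span -2.3 kcal/mol to -1.2 kcal/mol; the step told here lies over that range. Taking 1.9 kcal/mol off the electronic barrier of each of these steps gave the one in free energy to within 0.7 kcal/mol in at least four cases in five: the margin to keep. 20.0 kcal/mol less 1.9 kcal/mol leaves 18.1 kcal/mol; computed: 19.0 kcal/mol; the gap, 0.9 kcal/mol, lies outside the margin.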